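`NC(=O)c1n[n:5]([CH3:9])[c:3](-[c:2]2[c:1]([CH3:8])sc(-c3ccccc3)[cH:7]2)[cH:6]1`

We begin with a thiophene and a pyrazole, both five-membered rings, joined by one single bond from C2 of the thiophene to C3 of the pyrazole. The thiophene also carries a phenyl ring at its far edge, and the pyrazole carries a carboxamide. Here is the whole molecule on the board: `NC(=O)c1n[n:5]([CH3:9])[c:3](-[c:2]2[c:1]([CH3:8])sc(-c3ccccc3)[cH:7]2)[cH:6]1`. Reading the drawing, we take C2-C3 as the moving part, and everything else rides along with one ring or the other. No bond forms or breaks: this is a turn about the bond linking two aromatic rings, through the plane. Now we label the atoms around that bond on the board. Of the four atoms beside the axis, N5 bears a methyl group, C6 bears a hydrogen, C1 bears a methyl group and C7 bears a hydrogen. The origin of both energies and geometries is a neural network potential named OrbMol v2. At the transition state C1 faces C6 and C7 faces N5. A second flat form, C1 beside N5, was left out.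

The forecaster, with only the drawing and the motion in hand, saw a methyl group on each side of the moving bond and judged the flat form being crossed to be the better of the available planar arrangements, with the methyls on opposite sides of the bond and never against each other. The thiophene methyl pressed against H6 and the nitrogen methyl against H7, and with a methyl-to-hydrogen clash on each side the forecaster reasoned that the minimum could not be flat. Conjugation between the electron-rich thiophene and the pyrazole seemed too weak to hold the rings flatter, and the forecaster expected them to twist well out of plane. Five-membered rings splay their substituents outward, which suggested contacts much softer than in comparable six-membered biaryls. The flat form could also widen the angles at C2 and C3, bend the methyls away and regain some conjugation, and the forecaster settled on a modest barrier, each clash paying a share, partly offset by that recovered conjugation. The carboxamide looked remote, a spectator with only a small electronic effect through the pyrazole.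

We now set that reasoning against the calculation, geometry first. The potential approximates ωB97M-V with def2-TZVPD. We keep the labels in view, as each number below hangs on them. We follow the bond from one end of the path to the other. The twist about C2-C3 is about 50° in the form it leaves, 1° at the transition state and about 50° in the form it reaches. The guess for the twist at the start, 56°, lay about 6° too wide. We check the frame next. C2-C3 keeps the value 1.47 Å from start to end. The angle C1-C2-C3 keeps the value 123° from start to end. At the top of the path we read the torsion and the contacts on each edge. At the saddle point the torsion angle C1-C2-C3-N5 comes to -179°. Where C1 passes C6, the nearest approach is H8···H6 at 2.19 Å. On the edge where C7 faces N5, the closest contact at the saddle point is H7···H9 at 2.14 Å. With the geometry on the board, we write down the energy. The measure is gas-phase electronic energy, from the starting form. Climbing from there to the transition state costs a barrier of 3.7 kcal/mol. One initial conformer lies behind the barrier. The guess for the barrier, 4.5 kcal/mol, lay 0.8 kcal/mol too high. Closing the path, we compare the two ends. The end minus the start comes to 0.0 kcal/mol, and the two count as level.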